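Two small molecules and one product stand on the page: `Fc1ccc([C:7]#[CH:1])cc1.C[BH:3]C>>C[B:3](C)[C:7](c1ccc(F)cc1)=[CH2:1]`. On seeing them the forecaster reasoned that boron should be the electrophilic end of the pair. The step drawn here, read from left to right, is a hydroboration of an alkyne by a free monomeric borane, boron and hydrogen adding to one side over four centres. Partner A is `[CH:1]#[C:7]c1ccc(F)cc1`, which bears C1 and C7, and partner B is `C[BH:3]C`, which bears B3 and H3.

Before any number, I read the drawing the way I read any scheme. C7 carries the fluorophenyl ring, and C1 is the terminal carbon with its one hydrogen. B3 carries two methyl groups and H3. The drawn product has B3 on C7 and the former H3 on C1. So C7-B3 and C1-H3 are the two new bonds, B3-H3 breaks, and C7-C1 goes from triple to double in the drawing.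

The forecaster started from the complex of the two partners and asked what the top of the climb should look like. The forecaster reasoned that boron-carbon bonding would run ahead of the hydrogen transfer. It reasoned that positive charge would build on the carbon still awaiting its hydrogen. The forecaster argued that this carbon would be the unsubstituted C1 and that the ring on C7 could offer it no help. It concluded that this should be the less favoured sense of addition at a terminal carbon. Two points should pull the other way. The forecaster judged that partner B should be a reactive borane and that the complex should already be organised for the four-centre geometry. From these points a figure for the climb above the complex was expected. The same line of thought should also give the shape at the top. The forecaster pictured the bond to C7 as already close to its final length and the new bond to C1 as still long. It concluded that the transition state should be early.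

Now the calculation. The level is PBE0-D3(BJ)/def2-TZVP//B3LYP-D3(BJ)/def2-SVP in the gas phase and the energies are given in free energy (harmonic, 1 M), unless something else is named; a barrier is counted from the complex of the two partners. The path has a single stage, and the saddle point on it has a single imaginary frequency of 408i cm-1. For the step as a whole there is a reaction energy in free energy (harmonic, 1 M) between the minima at the two ends of the path at PBE0-D3(BJ)/def2-TZVP//B3LYP-D3(BJ)/def2-SVP in the gas phase that comes to -42.0 kcal/mol.

How high is the climb? A first figure is a barrier of 2.5 kcal/mol in electronic energy above the separated molecules at B3LYP-D3(BJ)/def2-SVP in the gas phase. The figure to set beside the drawing is a barrier of 6.5 kcal/mol in free energy (harmonic, 1 M) above the complex of the two partners at PBE0-D3(BJ)/def2-TZVP//B3LYP-D3(BJ)/def2-SVP in the gas phase. The blind forecast of 13.0 kcal/mol for the barrier in free energy (harmonic, 1 M) above the complex of the two partners at PBE0-D3(BJ)/def2-TZVP//B3LYP-D3(BJ)/def2-SVP in the gas phase came out 6.5 kcal/mol too high.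

What does each partner pay to reach the shape of the top? The electronic distortion energy of partner B at B3LYP-D3(BJ)/def2-SVP in the gas phase, 19.1 kcal/mol, is larger than that of partner A, 7.1 kcal/mol. Set against that cost is an electronic interaction energy of -23.8 kcal/mol between the two distorted partners at the transition state at B3LYP-D3(BJ)/def2-SVP in the gas phase.

Next come the orbitals of the two separate molecules. For the two possible pairings, the gap from the HOMO of partner A to the LUMO of partner B at B3LYP-D3(BJ)/def2-SVP, 5.8 eV, is smaller than the gap from the HOMO of partner B to the LUMO of partner A at B3LYP-D3(BJ)/def2-SVP, 7.2 eV. The charges are IAO charges and the bond orders are of Wiberg's kind, in the IAO basis, at B3LYP-D3(BJ)/def2-SVP. Which way does charge go between the partners? Partner A has given up 0.18 e of charge at the transition state, and partner B has taken up 0.18 e of charge at the transition state.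

Then the geometry, bond by bond. For the boron-carbon bond the path has C7-B3 measuring 1.58 Å at the product end of the path and C7-B3 measuring 1.79 Å at the transition state. The forecast of 1.80 Å for C7-B3 came out 0.01 Å too long, which counts as a hit. For the hydrogen arriving on carbon the path has C1-H3 measuring 1.09 Å at the product end of the path and C1-H3 measuring 1.73 Å at the transition state. The forecast of 1.65 Å for C1-H3 came out 0.08 Å too short, which counts as a hit. The bond that breaks shows B3-H3 measuring 1.22 Å at the reactant end of the path and then B3-H3 measuring 1.26 Å at the transition state.

What moves as the system crosses the top? C1-H3 makes up 83% of the stretching of the three forming and breaking bonds in the imaginary mode, C7-B3 makes up 15% of the stretching of the three forming and breaking bonds in the imaginary mode, and B3-H3 makes up 2% of the stretching of the three forming and breaking bonds in the imaginary mode.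

How far have the bonds come by then? In bond orders, the bond order of C7-B3 at the transition state, 0.52, is larger than that of C1-H3, 0.16. Alongside these the saddle point has B3-H3 with a bond order of 0.70 at the transition state and C7-C1 with a bond order of 2.24. For the two bonds that form, C7-B3 has covered 49% of the way to its product bond order, and C1-H3 has covered 17% of the way to its product bond order. For the bond that breaks, B3-H3 has covered 27% of the way to its product bond order. On average the three forming and breaking bonds stand at 31% of their change in bond order. The blind forecast that the transition state would be early holds: the transition state is early.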